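Starting structures as drawn: `O[C:5](O)=[O:11]` and `N/[N:7]=[CH:6]/N` go into the first reaction, `C/[CH:13]=[C:14](/C)N=[C:2]=[CH2:1]` and `[H][H]` into the second reaction.

Go through the first reaction now. The left-hand structure is carbonic acid: C5 carries two hydroxyl groups and a double bond to O11. The partner is a short chain with an amino group at each end. C6 holds one hydrogen, one amino group and a double bond to N7, and N7 holds the other amino group. The product is `N[N:7]1[O:11][C:5](O)(O)[C@H:6]1N`. Reading round its ring gives N7, O11, C5, C6 and back to N7, a ring of four atoms. Two bonds form. C5-C6 forms between the two carbons, and O11-N7 forms between the carbonyl oxygen and the doubly bonded nitrogen. C6-N7 drops to a single bond, and C5-O11 drops to a single bond. Each old double bond survives as a single bond inside the ring. What is new in the product: C5 bears both hydroxyl groups plus O11 and C6, while C6 bears its amino group and its hydrogen plus C5 and N7. N7 keeps its amino group and now has three single bonds. The computed transition state has the reacting atoms in a ring of four atoms, and those atoms are C5, C6, N7 and O11.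

On to the second reaction. The organic partner is a ketenimine: C1 is a methylene end doubly bonded to C2, and C2 is doubly bonded to the unlabelled nitrogen. That nitrogen carries C14, which holds a methyl group and a double bond to C13. C13 holds one hydrogen and a methyl group. Ha and Hb are the two atoms of dihydrogen, bonded to each other. The product is `C[CH2:13][C:14]1(C)N=[C:2]1[CH3:1]`. Its ring holds three atoms: C14, C2 and the unlabelled nitrogen, with a double bond left between C2 and that nitrogen. Three bonds form and one breaks. C14-C2 forms and closes the ring, C13-Ha forms, C1-Hb forms, and Ha-Hb breaks. C1-C2 drops to a single bond, and C14-C13 drops to a single bond. What is new in the product: C1 has become a methyl group on C2 by taking up Hb, and C13 has become the methylene of an ethyl group on C14 by taking up Ha. C14 ends up with a methyl group, that ethyl group, the ring nitrogen and C2. In the calculation the transition state has the reacting atoms in a ring of six atoms. Walking the drawn connections gives C14, C2, C1, Hb, Ha, C13 and back to C14.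

Side by side, the drawings share a few features. In each, a new carbon-carbon bond appears, a ring stands in the product, and a pair of double bonds ends up as single bonds. Both rings hold nitrogen: oxygen and nitrogen sit in the four-membered ring, nitrogen alone in the three-membered one. They part in plenty of ways. The first reaction carries three oxygens and three nitrogens, with hydroxyl and amino groups on the finished ring. The second reaction has a single nitrogen, no oxygen and two methyl groups to start with. In the first reaction the two reacting double bonds add across each other. In the second reaction the new ring bond links two carbons of the same chain, and the hydrogens land on the two carbons outside the ring. Now line up the changing bonds of both reactions and check their end atoms.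

One or more of the bonds that form or break in the second reaction end at a hydrogen atom, in the first reaction none does; both start from two molecules and end as one; the two are paired because their electronic barriers lie within 5.0 kcal/mol, their heavy atoms within three, they share no molecule and are not of one class.

Each barrier is counted from the separated molecules; all stand at ωB97M-V/def2-TZVP on geometries from B3LYP-D3(BJ)/def2-SVP in the gas phase. A frequency calculation at B3LYP-D3(BJ)/def2-SVP gives the zero-point and thermal terms; the temperature is 298.15 K.

From electronic energy to free energy, the first reaction's barrier in kcal/mol reads 61.9 (electronic energy), 62.0 (zero-point energy added), 61.3 (enthalpy), 74.1 (free energy, harmonic, 1 atm), 72.4 (free energy, low modes after Grimme, 1 M).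

For the second reaction, in kcal/mol: 56.9 in electronic energy, 59.5 with zero-point energy, 57.4 as an enthalpy, 67.0 as a free energy (harmonic, 1 atm), 65.0 as a free energy (low modes after Grimme, 1 M).

At 298.15 K a move of the standard state from 1 atm to 1 M takes 1.9 kcal/mol (RT ln 24.46) off both free-energy barriers: two molecules become one saddle point in each reaction. The low modes' treatment after Grimme moves the first reaction's barrier by +0.2 and the second's by -0.1 kcal/mol in the last step, apart from the standard state.

In electronic energy the first reaction's barrier is the higher by 5.0 kcal/mol, in free energy (low modes after Grimme, 1 M) by 7.4 kcal/mol: the gap has grown by 2.4 kcal/mol. Zero-point energy changes the first reaction's barrier less the second's by -2.5, the step to enthalpy by +1.4, the step to free energy by +3.2 and the last step by +0.3 kcal/mol; a plus raises the first reaction's barrier against the second's. Of the four steps the step to free energy moves the gap most; among pairs of this kind (a hydrogen at the changing bonds in one reaction alone; both from two molecules to one) chosen as this one is, computed alike, in which one step leads at all, it is that step in 42 of every 100; the parts of the step to free energy and of zero-point energy have opposite signs. Going from enthalpy to free energy (harmonic, 1 atm) moves the first reaction's barrier by +12.8 and the second reaction's by +9.6 kcal/mol: the first reaction's step is the higher by 3.2 kcal/mol. The first reaction: translation +10.8, rotation +5.2, vibrations -3.2 kcal/mol: together the step of +12.8 kcal/mol from enthalpy to free energy (harmonic, 1 atm). Of the second reaction's step of +9.6 kcal/mol from enthalpy to free energy (harmonic, 1 atm), translation gives +8.4, rotation +1.0, the vibrations +0.2 kcal/mol. The gap between the two steps comes from the motion of whole molecules (translation and rotation), 6.6 kcal/mol; 3.4 kcal/mol of it is taken back by the vibrations; in 82 of 100 pairs of this kind in which this step leads the larger of the two differences comes from the motion of whole molecules. In 67 of 100 pairs of this kind the zero-point step is the lower where a hydrogen is among the atoms whose bonds form or break; in this pair it is the other way round; here every pair of the kind is counted, whichever step leads, and only the two zero-point steps are compared.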